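`[N-:4]=[N+:3]=[O:6].C[C:8](C1CCCC1)=[CH2:7]`

The bonds to make are O6-C8 and N4-C7, and the drawing shows where they go: `[N-:4]=[N+:3]=[O:6].C[C:8](C1CCCC1)=[CH2:7]>>C[C@:8]1(C2CCCC2)[O:6][N:3]=[N:4][CH2:7]1`. As drawn, from left to right, this step is a 1,3-dipolar cycloaddition of nitrous oxide to an alkene. C8 carries a methyl group and a cyclopentyl group, C7 is the methylene end of the alkene, and O6 and N4 are the two ends of the nitrous oxide. C8-C7 drops to a single bond. O6-N3 drops to a single bond. The product holds a five-membered ring of O6, N3, N4, C7 and C8. Nothing is drawn as changing on the cyclopentyl ring or the methyl group.

As a bench chemist I want one number to plan around, and this step hands me several for the same saddle point. How high is the climb to get there? And when somebody quotes me the barrier, what did they count from, and with which method?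

Before any number, one convention: unless something else is named, an energy here is an electronic energy at ωB97M-V/def2-TZVP on geometries from B3LYP-D3(BJ)/def2-SVP in the gas phase and a barrier is counted from the separated molecules. The calculation gives this step a barrier that comes to 27.1 kcal/mol in electronic energy above the separated molecules at ωB97M-V/def2-TZVP//B3LYP-D3(BJ)/def2-SVP in the gas phase. That figure takes the two molecules apart from each other as its zero. Two partners can also sit against each other before any bond changes. Start there, and the same saddle point carries a barrier that comes to 30.2 kcal/mol in electronic energy above the complex of the two partners at ωB97M-V/def2-TZVP//B3LYP-D3(BJ)/def2-SVP in the gas phase. How far apart do those two zeros lie on the method that built the geometries? Counted from the complex of the two partners the barrier in electronic energy at B3LYP-D3(BJ)/def2-SVP in the gas phase is 4.4 kcal/mol higher than counted from the separated molecules. The depth of the complex is no sharp number here: in a double-zeta basis close partners borrow each other's basis functions, and that lowers both the complex and the transition state by a few kcal/mol against the separated molecules.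

Next, what becomes of the number when the structures stay put and only the method of counting the energy changes? With the saddle point and the minima on both sides kept as optimised at B3LYP-D3(BJ)/def2-SVP, the barrier in electronic energy above the separated molecules in the gas phase comes to 21.2 kcal/mol at B3LYP-D3(BJ)/def2-SVP, 30.1 kcal/mol at M06-2X/def2-TZVP, 21.9 kcal/mol at PBE0-D3(BJ)/def2-SVP, 29.6 kcal/mol at ωB97X-D/def2-TZVP and 27.1 kcal/mol at ωB97M-V/def2-TZVP. Taking the shifts one at a time, with B3LYP-D3(BJ)/def2-SVP as the reference, M06-2X/def2-TZVP//B3LYP-D3(BJ)/def2-SVP gives a barrier, counted from the separated molecules, that is 8.9 kcal/mol higher, in electronic energy in the gas phase. Likewise, with B3LYP-D3(BJ)/def2-SVP as the reference, ωB97X-D/def2-TZVP//B3LYP-D3(BJ)/def2-SVP gives a barrier, counted from the separated molecules, that is 8.4 kcal/mol higher, in electronic energy in the gas phase. Then, with B3LYP-D3(BJ)/def2-SVP as the reference, PBE0-D3(BJ)/def2-SVP//B3LYP-D3(BJ)/def2-SVP moves the barrier, counted from the separated molecules, by no more than 0.7 kcal/mol, in electronic energy in the gas phase: the two values count as about the same.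

What does a liquid around the molecules do to the count? At B3LYP-D3(BJ)/def2-SVP, in electronic energy, a conductor-like polarizable continuum model of toluene in place of the gas phase moves the barrier, counted from the separated molecules, by 0.0 kcal/mol: the two values count as about the same. With the same liquid and the other model, at B3LYP-D3(BJ)/def2-SVP, in electronic energy, the SMD (solvation model based on density) continuum model of toluene in place of the gas phase moves the barrier, counted from the separated molecules, by 0.8 kcal/mol: the two values count as about the same. For the second liquid, at B3LYP-D3(BJ)/def2-SVP, in electronic energy, a conductor-like polarizable continuum model of acetonitrile in place of the gas phase moves the barrier, counted from the separated molecules, by 0.2 kcal/mol: the two values count as about the same. And with its other model, at B3LYP-D3(BJ)/def2-SVP, in electronic energy, the SMD (solvation model based on density) continuum model of acetonitrile in place of the gas phase lowers the barrier, counted from the separated molecules, by 1.6 kcal/mol.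

And where does the step lead? The step has a reaction energy of -11.9 kcal/mol in electronic energy between the minima at the two ends of the path at ωB97M-V/def2-TZVP//B3LYP-D3(BJ)/def2-SVP in the gas phase. It shows a reaction energy of -6.0 kcal/mol in electronic energy between the minima at the two ends of the path at B3LYP-D3(BJ)/def2-SVP in the gas phase.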